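`CO[C:3]1=[N:9][C@@H:1](c2ccc(Br)cc2)[CH2:8]1`

The reactant is a four-membered ring made up of C1, C8, C3 and N9. C3 bears a methoxy group and is joined to N9 by a double bond. C1 bears a para-bromophenyl group and one hydrogen, and it is a stereocentre. C8 is a methylene group that links C1 to C3, and N9 carries no substituent beyond its two ring bonds. The reaction as drawn is `CO[C:3]1=[N:9][C@@H:1](c2ccc(Br)cc2)[CH2:8]1>>CO[C:3](/[N:9]=[CH:1]/c1ccc(Br)cc1)=[CH2:8]`. The step drawn here, read from left to right, is a four-electron ring opening of a 1-azetine. Comparing the two sides, the ring is gone in the product: C8-C1 breaks, C8-C3 rises to a double bond, N9-C1 rises to a double bond and C3-N9 drops to a single bond. Every ring bond is therefore involved: of the four, one is lost and three change their order. The product is an open chain in which C3 holds the methoxy group and the methylene end, while C1 holds the aryl group and its hydrogen. The methoxy group and the aryl group themselves are outside the list of changing bonds.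

Following the path calls for two conventions. Unless something else is named, an energy here is an electronic energy at B3LYP-D3(BJ)/def2-SVP in the gas phase, and a barrier is counted from the minimum at the reactant end of the path. In the same way, by bond order is meant the Wiberg bond order in the IAO basis.

What happens to the one bond that is lost, C8-C1, and what energy goes with its length along the path? In the calculation, at 4% of the stretch of the path in which the bonds change the electronic energy at B3LYP-D3(BJ)/def2-SVP in the gas phase is 12.2 kcal/mol above the minimum at the reactant end of the path, with C8-C1 at 1.76 Å (bond order 0.90). Where on the path does the transition state lie? The transition state comes at 41% of the stretch of the path in which the bonds change. Judged by how far the bond changes have come, the transition state is central. How high does it stand? The computed climb comes out as a barrier in electronic energy above the minimum at the reactant end of the path at B3LYP-D3(BJ)/def2-SVP in the gas phase that comes to 28.6 kcal/mol. In the calculation, the same saddle point has a barrier in electronic energy above the minimum at the reactant end of the path at ωB97M-V/def2-TZVP//B3LYP-D3(BJ)/def2-SVP in the gas phase that comes to 33.8 kcal/mol. At which place in the stretch does the breaking bond C8-C1 reach the middle of its change? C8-C1 reaches half of its change at 42% of the stretch of the path in which the bonds change. In how many stages does the path run? The path runs in one stage.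

Beyond the transition state, C8 and C1 are the atoms to look at once more: on the computed path, at 77% of the stretch of the path in which the bonds change the electronic energy at B3LYP-D3(BJ)/def2-SVP in the gas phase is 17.9 kcal/mol above the minimum at the reactant end of the path, with C8-C1 at 2.47 Å (bond order 0.18). The point at 77% of that stretch is not the path's end: its energy stands 19.6 kcal/mol above the minimum at the product end of the path. The step has a reaction energy of -1.7 kcal/mol in electronic energy between the minima at the two ends of the path at B3LYP-D3(BJ)/def2-SVP in the gas phase. B3LYP-D3(BJ)/def2-SVP puts this step's reaction energy too low: on the same geometries ωB97M-V/def2-TZVP gives +4.9 kcal/mol. In electronic energy the path therefore ends above its start, not below. A path's ends need not be the lowest conformers: between the lowest located minima of the two sides, ωB97M-V/def2-TZVP gives an electronic reaction energy of +1.1 kcal/mol.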